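Take the drawing and look at what sits on the reacting atoms: `C[C:6](=[S:1])[O:8][c:3]1ccccc1-c1ccccc1>>C[C:6]([S:1][c:3]1ccccc1-c1ccccc1)=[O:8]`. The step drawn here, read from left to right, is a 1,3 shift of an aryl group from oxygen to sulfur in O-aryl thiono compounds. What do you see at C6? It carries a methyl group, a double bond to S1 and a single bond to O8. S1 has no other neighbour. O8 has one, C3, and that atom is a carbon of a benzene ring. Which group stands next to C3? On the adjacent ring carbon sits a phenyl group, which makes the migrating aryl group a biphenyl unit attached through its ortho position. C3 itself bears no hydrogen: its neighbours are two ring carbons and O8. Now trace the chain from end to end: S1, C6, O8, C3. Sulfur stands at one end and the ring carbon at the other, with C6 and O8 between them. Which bonds have to change? C3-O8 breaks, and C3-S1 forms as the new bond to the ring. Along the same chain, C6-S1 drops to a single bond and O8-C6 rises to a double bond. What is new in the product? C3 now bears sulfur, S1 links that ring carbon to C6, and O8 is a carbonyl oxygen with C6 as its one neighbour. Counted from the reactant at its lowest located minimum: electronic energies, gas phase, geometries from B3LYP-D3(BJ)/def2-SVP throughout. From B3LYP-D3(BJ)/def2-SVP to ωB97M-V/def2-TZVP this step's barrier goes from 42.2 kcal/mol to 44.5 kcal/mol: by +2.3 kcal/mol. The moves of 253 steps computed alike in its class have the median +1.6 kcal/mol; eight of ten of those steps lie between +1.0 kcal/mol and +2.2 kcal/mol: this step lies over the upper end of that span. The ωB97M-V/def2-TZVP barrier of a next step computed alike is estimated from its B3LYP-D3(BJ)/def2-SVP barrier by adding the class's median, and 0.6 kcal/mol is the allowance: eight of ten or more of the steps counted came within the allowance. Before anything is added, this step's two barriers stand 2.3 kcal/mol apart; the median puts the sum at 43.8 kcal/mol, a distance of 0.7 kcal/mol: outside the allowance. This step is itself among the 253 steps counted.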